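In `CC[N:7]1C[CH2:5]1>>CC[NH+:7]1C[CH-:5]1`, N7-H5 is the bond to be made and C5-H5 the bond to be broken. The steps classed with this one are steps that start from one molecule, taken from two public data sets and computed anew; they share one pattern of bonds with it: a hydrogen-nitrogen bond forms and a carbon-hydrogen bond breaks. Membership goes by the changing bonds and by which of them share an atom, not by what else the molecule bears; the largest member has 9 non-hydrogen atoms.

What is the starting molecule? It is `CC[N:7]1C[CH2:5]1`, a neutral, saturated three-membered ring of N7, C5 and one unlabelled methylene carbon, with an ethyl group as its single substituent.

What sits at N7 in the reactant? This nitrogen has three bonds, all to carbon: one to the ethyl group, one to C5 and one to the ring methylene. It bears no hydrogen and no formal charge.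

What sits at C5 in the reactant? This carbon has two hydrogens, H5 among them, and two ring bonds, one to N7 and one to the ring methylene. It also bears no formal charge.

How are the two reacting atoms related? H5 is bonded to C5 in the reactant and to N7 in the product, and C5 and N7 are direct neighbours in the ring.

What is new in the product, `CC[NH+:7]1[CH-:5]C1`? N7 now has four bonds, the former H5 among them, and a formal positive charge. C5 keeps a single hydrogen and bears a formal negative charge.

In this class one molecule passes through the saddle point; level, geometries and harmonic frequencies: B3LYP-D3(BJ)/def2-SVP; an ideal gas, 298.15 K, 1 atm; barriers count from the minimum at the reactant end of the path. A Gibbs free energy of activation adds to the electronic barrier the changes in zero-point energy, thermal enthalpy and, times minus the temperature, entropy. For this step the calculation gives 68.4 kcal/mol in electronic energy and 65.0 kcal/mol in free energy: its correction is -3.4 kcal/mol. A lone molecule gives up neither its translation nor much of its rotation on the way up, so the entropy term stays small: -0.2 kcal/mol.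

-3.7 kcal/mol is the median correction over 197 of the class's steps, and -4.4 kcal/mol to -3.0 kcal/mol holds four in five of them; the step told here lies inside that range. On a further step of the class take 3.7 kcal/mol off the electronic barrier and keep a margin of 0.7 kcal/mol: that held in at least four of five counted steps. Tried on this step: 68.4 kcal/mol with 3.7 kcal/mol taken off comes to 64.7 kcal/mol; the calculation gives 65.0 kcal/mol: 0.3 kcal/mol off, inside the margin.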